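Which bonds have to be made and broken in `C[Si:3](C)(C)[CH2:7][C:6](c1ccco1)=[O:1]>>C[Si:3](C)(C)[O:1][C:6](c1ccco1)=[CH2:7]`, and how does the barrier of that change look?

Si3-O1 has to form and Si3-C7 has to break. As drawn, from left to right, this step is a 1,3-shift of a silyl group from carbon to oxygen.

Let us take the reactant, `C[Si:3](C)(C)[CH2:7][C:6](=[O:1])c1ccco1`, atom by atom. It is a ketone: C6 carries O1 by a double bond and is singly bonded to C7 on one side and to a ring carbon on the other. That ring is a furan, five atoms in all, four carbons and one oxygen, and the ring carbon joined to the carbonyl carbon stands next to the ring oxygen. C7 is a methylene carbon with two hydrogens, and its remaining bond goes to Si3. Si3 carries three methyl groups as well: a trimethylsilyl group. The four labelled atoms form an open chain in the reactant, Si3, C7, C6, O1, with silicon at one end and oxygen at the other. C6 stands between C7 and O1.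

Now the product, `[CH2:7]=[C:6]([O:1][Si:3](C)(C)C)c1ccco1`, a silyl enol ether. Si3 sits on O1, with its three methyl groups. C6-O1 drops to a single bond, and C7-C6 rises to a double bond. C7 is a methylene end, bearing its two hydrogens and C6, and the furan ring stays on C6.

Counted from the reactant at its lowest located minimum: electronic energies, gas phase, geometries from B3LYP-D3(BJ)/def2-SVP throughout. -1.7 kcal/mol: by so much this step's barrier moves from B3LYP-D3(BJ)/def2-SVP, 34.8 kcal/mol, to B3LYP-D3(BJ)/def2-TZVP, 33.1 kcal/mol. That move has a median of -1.6 kcal/mol in its class (83 steps computed alike) and runs from -2.1 kcal/mol to -1.2 kcal/mol in eight of ten: this step lies inside that span. The barrier at B3LYP-D3(BJ)/def2-SVP with the class's median added came within 0.5 kcal/mol of the barrier at B3LYP-D3(BJ)/def2-TZVP in eight of ten or more of these steps: allow for as much on a next step of the class. On this step itself 34.8 kcal/mol with the median added gives 33.2 kcal/mol, 0.1 kcal/mol from the 33.1 kcal/mol at B3LYP-D3(BJ)/def2-TZVP: within that allowance; with nothing added the two barriers lie 1.7 kcal/mol apart; this step is one of the 83 steps counted.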